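What can be read off the drawing before any number is asked for? The reactant `C[CH2:1][N+:8]([O-:2])=C(C)C` carries a formal positive charge on N8 and a formal negative charge on O2, and the two atoms are bonded to each other. N8 also holds a double bond to a carbon that bears two methyl groups. C1 is a methylene carbon, bonded to N8 and to one methyl group. In the product `C[CH2:1][O:2][N:8]=C(C)C` the formal charges are gone, the double bond to nitrogen is drawn as it was, and C1 is bonded to O2. The labelled reaction is `CC(C)=[N+:8]([O-:2])[CH2:1]C>>CC(C)=[N:8][O:2][CH2:1]C`.

Which bonds have to change? Only two. C1-O2 forms and C1-N8 breaks. Both involve C1, and N8 and O2 are neighbours, so the reacting atoms make a ring of three atoms at the saddle point.

What would one expect from that alone? The forecaster reasoned that a carbon bridging two bonded heteroatoms would be only partly bonded to each. It argued that the nitrogen-oxygen bond is short, so that both partial bonds to the carbon should be long and weak. It expected the ethyl carbon to support only a limited amount of cationic or radical-like character, and it expected the methyl groups on the imine carbon to do little for the barrier. The forecaster concluded that the barrier should be costly. The forecaster judged that the old bond would have given up a greater part of its bond order than the new bond had taken up, and it expected the breaking bond to be stretched a touch beyond the forming one.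

How long are the two bonds at the saddle point? The calculation gives C1-O2 at 1.97 Å and C1-N8 at 1.89 Å at the transition state. The guess that the breaking bond would be the longer of the two does not hold. On the forming bond: the forecast of 2.00 Å for C1-O2 is 0.03 Å longer than the calculated value and counts as a hit. On the breaking bond: the forecast of 2.05 Å for C1-N8 is 0.16 Å longer than the calculated value.

Lengths of two different kinds of bond say nothing directly on how far each has changed, and a common scale is needed. For what comes next, charges are IAO charges and bond orders are Wiberg bond orders in the IAO basis, at B3LYP-D3(BJ)/def2-SVP on the data set's geometries. The calculation gives C1-O2 with a bond order of 0.35 at the transition state and C1-N8 with a bond order of 0.44. Set against each bond's whole change between reactant and product, C1-O2 stands at 33% of its change in bond order, and C1-N8 stands at 53% of its change in bond order. On the two changing bonds: the blind forecast that C1-N8 would be further along than C1-O2 at the transition state holds: at the transition state, C1-O2 is less advanced than C1-N8. How evenly the two bonds share the change is put by the calculation as a synchronicity of 0.77 at the transition state.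

Which side does the saddle point look like? Over both bonds, on average the two forming and breaking bonds stand at 43% of their change in bond order at the transition state, and this is a central transition state.

Does charge pile up on the carbon? The calculation finds a charge of 0.01 e on C1 at the transition state, beside a charge of -0.03 e on N8 and a charge of -0.51 e on O2.

Before any energy, what has to be known is whose numbers these are and how they are counted. For the energies, the level is B3LYP-D3/TZVP in the gas phase and the energies are given in electronic energy, unless something else is named; a barrier is counted from the reactant as the data set optimised it on its own. The RGD1 data set reports no path followed from this saddle point at a DFT level; it assigned the saddle point to this reaction with a trained classifier; the energies, at B3LYP-D3/TZVP, are the set's own, and the bond orders and charges are ours, at B3LYP-D3(BJ)/def2-SVP on the set's geometries.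

How high is the climb? The calculation gives a barrier of 65.9 kcal/mol in electronic energy at B3LYP-D3/TZVP in the gas phase (above the reactant as the data set optimised it on its own). On the barrier: the blind forecast of 49.0 kcal/mol for the barrier in electronic energy at B3LYP-D3/TZVP in the gas phase (above the reactant as the data set optimised it on its own) lies 16.9 kcal/mol under the calculated value.

How do the two sides compare? The calculation gives a reaction energy in electronic energy at B3LYP-D3/TZVP in the gas phase (between the molecules of the two sides, each as the data set optimised it on its own) that comes to -6.1 kcal/mol. What does the way back cost? The calculation gives a reverse barrier of 72.0 kcal/mol in electronic energy at B3LYP-D3/TZVP in the gas phase (above the product as the data set optimised it on its own).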